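A formyl group, an amino group, two methyl groups and a methylene end sit on or next to the reacting atoms of this step: `C=[C:4]([CH:8]=O)/[C:3](C)=[C:7](/C)N>>C=[C:4]=[C:3](C)[C@@:7](C)(N)[CH:8]=O`. By its class are meant the steps of two public data sets, computed anew, that share its pattern of bonds formed, broken and changed in order between the same elements.

What is the starting molecule? It is a diene with a chain of four carbons: the methylene end is double-bonded to C4, C4 is single-bonded to C3, and C3 is double-bonded to C7. C4 carries the formyl group through C8, which also bears the aldehyde oxygen and one hydrogen. C3 carries a methyl group. C7 carries a methyl group and the amino group, so C3-C7 is the double bond of an enamine.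

Which bonds to the formyl group change? C8 is bonded to C4 in the reactant and to C7 in the product: C4-C8 breaks and C7-C8 forms, in the same step. C3 is bonded to both C4 and C7, so the formyl group passes from one neighbour of C3 to the other. The group stays whole, with its carbon-oxygen double bond and its hydrogen still on C8. At the saddle point the reacting atoms C3, C4, C7 and C8 form a ring of four atoms.

What happens in the chain itself? C3-C4 rises to a double bond, and C3-C7 drops to a single bond. The double bond from C4 to the methylene end stays as drawn.

What is new in the product? It is an allene, `C=[C:4]=[C:3](C)[C@@:7](C)(N)[CH:8]=O`. C4 now bears two double bonds, one to the methylene end and one to C3. C7 is now a stereocentre with four different groups: methyl, amino, formyl and the allene carbon C3.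

Gas phase, electronic energies, barriers from the minimum at the reactant end of the path; the geometries come from B3LYP-D3(BJ)/def2-SVP. Between M06-2X/def2-TZVP and ωB97M-V/def2-TZVP this step's barrier moves by +0.4 kcal/mol: from 72.8 kcal/mol to 73.2 kcal/mol. In its class, 808 steps computed alike, the same change comes to +0.4 kcal/mol in the median and to between -1.1 kcal/mol and +2.2 kcal/mol in eight of ten: this step lies inside that span. The class's median move, +0.4 kcal/mol, is small: what counts on a next step of this class computed alike is the allowance: the barrier at M06-2X/def2-TZVP with the median added came within 1.8 kcal/mol of the barrier at ωB97M-V/def2-TZVP in eight of ten or more of these steps. For this step too the sum came within the allowance: 73.2 kcal/mol, 0.0 kcal/mol from its barrier at ωB97M-V/def2-TZVP; with nothing added the two barriers lie 0.4 kcal/mol apart; this step is itself among the 808 steps counted.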